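Notes on the ring with the chlorinated aryl group, `O=[C:2]1[CH2:7][CH:4]=[C:8](c2cccc(Cl)c2)[CH2:1][O:5]1`. Read the drawing first. C2 is the carbonyl carbon of the ring ester: it carries the exocyclic oxygen and is bonded to the ring oxygen O5 and to the methylene carbon C7. O5 is bonded on its other side to a second methylene carbon, C1. C1 sits on C8, and C8 bears the aryl ring, with the chlorine at the meta position. C8 is double bonded to C4, which carries one hydrogen, and C4 joins C7 to close the six-membered ring. So the aryl group stands right next to C1, and the carbonyl carbon is itself one end of a bond that goes.

Two bonds break, C7-C2 and C1-O5. C7-C4 rises to a double bond, and so does C8-C1. O5-C2 rises to a double bond as well. C4-C8 drops to a single bond. What comes apart is `O=C=O` and the diene `C=CC(=C)c1cccc(Cl)c1`.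

As drawn, from left to right, this step is a retro-hetero-Diels-Alder loss of carbon dioxide from a 3,6-dihydro-2-pyranone to a diene.

One convention for later: charges are IAO charges and bond orders are Wiberg bond orders in the IAO basis.

What would one expect from these structures alone? The forecaster reasoned that both ring bonds would break in one concerted event. It expected a single transition state and no intermediate. On the sequence, the forecaster argued that positive charge building at C1 would spread over the developing allylic system and, mistakenly, into the aryl ring, which sits on C8, the middle carbon of that system, and so cannot share the charge. It expected O5 to take electron density toward the carbon dioxide fragment. C7-C2 was thought to have no comparable way of carrying charge as it stretched. The forecaster judged the carbon-oxygen bond to be the weaker of the two. It concluded that C1-O5 would run ahead and that C7-C2 would catch up along the path. On the height, the forecaster reasoned that the two ring bonds would have to stretch before the new double bonds were formed. It expected the aryl group to lower the barrier somewhat, and it thought that forming a very stable small molecule would help. The forecaster inferred a central transition state from a strong drive toward the fragments and the bond stretching that would still be needed.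

Now walk the path from the reactant end. The convention for the energies: barriers are counted from the minimum at the reactant end of the path; unless something else is named they are given in electronic energy, in the gas phase, at B3LYP-D3(BJ)/def2-SVP.

The shape of the path comes first. The blind forecast that the path would run in one stage holds: the path has a single stage.

Which bonds are worth watching on the climb? C7-C2 and C1-O5, the two that break. At 26% of the stretch of the path in which the bonds change the electronic energy at B3LYP-D3(BJ)/def2-SVP in the gas phase is 30.2 kcal/mol above the minimum at the reactant end of the path, with C7-C2 at 1.59 Å (bond order 0.87), C1-O5 at 1.90 Å (0.67).

How high is the saddle point? Here the calculation finds a 41.2 kcal/mol barrier in electronic energy above the minimum at the reactant end of the path at B3LYP-D3(BJ)/def2-SVP in the gas phase. Beside it stands a 46.3 kcal/mol barrier in electronic energy above the minimum at the reactant end of the path at ωB97M-V/def2-TZVP//B3LYP-D3(BJ)/def2-SVP in the gas phase. As for the height, the blind forecast of 39.0 kcal/mol for the barrier in electronic energy above the minimum at the reactant end of the path at B3LYP-D3(BJ)/def2-SVP in the gas phase came out 2.2 kcal/mol too low.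

Where does the saddle point lie between the two ends? The transition state lies at 52% of the stretch of the path in which the bonds change. What do the two ring bonds look like there? At 52% of the stretch of the path in which the bonds change the electronic energy at B3LYP-D3(BJ)/def2-SVP in the gas phase is 41.2 kcal/mol above the minimum at the reactant end of the path, with C7-C2 at 1.81 Å (bond order 0.58), C1-O5 at 2.15 Å (0.30). The blind forecast that the transition state would be central holds: judged by how far the bond changes have come, the transition state is central.

Do the two ring bonds change together or one after the other? C1-O5 reaches half of its change at 41% of the stretch of the path in which the bonds change, and C7-C2 reaches half of its change at 58% of that stretch. C1-O5 is further along than C7-C2 at the transition state. The blind forecast that C1-O5 would change before C7-C2 along the path holds: along the path C7-C2 lags behind C1-O5.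

Then look at the same two ring bonds on the far side of the saddle point. At 97% of the stretch of the path in which the bonds change the electronic energy at B3LYP-D3(BJ)/def2-SVP in the gas phase is 19.2 kcal/mol above the minimum at the reactant end of the path, with C7-C2 at 2.35 Å (bond order 0.09), C1-O5 at 2.44 Å (0.03).

The point at 97% of that stretch is not the path's end: its energy stands 18.9 kcal/mol above the minimum at the product end of the path. The step comes with a reaction energy of 0.3 kcal/mol in electronic energy between the minima at the two ends of the path at B3LYP-D3(BJ)/def2-SVP in the gas phase.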